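A: Here is the step: `C[N+:9]([C-:6](C1CCCC1)[CH:2]=[CH2:4])=[CH2:1]>>C[N:9]1[C:6](C2CCCC2)=[CH:2][CH2:4][CH2:1]1`. One bond has to be made, C1-C4, and no bond is drawn as breaking. C6-C2 rises to a double bond. N9-C1 drops to a single bond, and so does C2-C4.

B: What does that do to the skeleton and to the charges?

A: C1 and C4 are the two ends of a chain running through N9, C6 and C2, so the new bond closes a ring. The reactant carries a formal positive charge on N9 and a formal negative charge on C6; the product `CN1CCC=C1C1CCCC1` carries no formal charges.

A: The step drawn here, read from left to right, is a 1,5-electrocyclisation of a C-vinyl azomethine ylide.

B: How high is the saddle point on the way there? Is that one number or several, and where does each count start?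

A: Barriers are counted from the reactant at its lowest located minimum; unless something else is named they are given in electronic energy, in the gas phase, at ωB97M-V/def2-TZVP//B3LYP-D3(BJ)/def2-SVP. Taken that way, the step faces an 8.3 kcal/mol barrier in electronic energy above the reactant at its lowest located minimum at ωB97M-V/def2-TZVP//B3LYP-D3(BJ)/def2-SVP in the gas phase.

B: Go through the kinds of energy one at a time. What about zero-point energy?

A: With it, the step has a 7.5 kcal/mol barrier in electronic energy with zero-point energy above the reactant at its lowest located minimum at ωB97M-V/def2-TZVP//B3LYP-D3(BJ)/def2-SVP in the gas phase.

B: Enthalpy?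

A: Here the step shows a 7.3 kcal/mol barrier in enthalpy above the reactant at its lowest located minimum at ωB97M-V/def2-TZVP//B3LYP-D3(BJ)/def2-SVP in the gas phase.

B: And free energy?

A: With every vibration kept harmonic, the saddle point carries a 7.1 kcal/mol barrier in free energy (harmonic, 1 atm) above the reactant at its lowest located minimum at ωB97M-V/def2-TZVP//B3LYP-D3(BJ)/def2-SVP in the gas phase.

B: What happens to the low modes?

A: In the treatment after Grimme, each vibration's entropy lies between that of a harmonic oscillator and that of a free rotor, and the softer the vibration, the closer it comes to the rotor; zero-point energy and enthalpy stay harmonic. That treatment brings a 7.5 kcal/mol barrier in free energy (low modes after Grimme, 1 atm) above the reactant at its lowest located minimum at ωB97M-V/def2-TZVP//B3LYP-D3(BJ)/def2-SVP in the gas phase.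

B: The standard state is still open. What comes with the molar one?

A: For the harmonic case the step has a 7.1 kcal/mol barrier in free energy (harmonic, 1 M) above the reactant at its lowest located minimum at ωB97M-V/def2-TZVP//B3LYP-D3(BJ)/def2-SVP in the gas phase. For the Grimme case it has a 7.5 kcal/mol barrier in free energy (low modes after Grimme, 1 M) above the reactant at its lowest located minimum at ωB97M-V/def2-TZVP//B3LYP-D3(BJ)/def2-SVP in the gas phase.

B: Every barrier so far counts from the reactant at its lowest located minimum. Does the path offer another starting point?

A: Yes, the minimum at the reactant end of the path is a starting point of its own. Back in electronic energy, that starting point gives a 6.0 kcal/mol barrier in electronic energy above the minimum at the reactant end of the path at ωB97M-V/def2-TZVP//B3LYP-D3(BJ)/def2-SVP in the gas phase.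

B: And where does the step lead?

A: The step has a reaction energy of -51.0 kcal/mol in electronic energy between the minima at the two ends of the path at ωB97M-V/def2-TZVP//B3LYP-D3(BJ)/def2-SVP in the gas phase. It also has a reaction energy of -44.2 kcal/mol in electronic energy between the minima at the two ends of the path at B3LYP-D3(BJ)/def2-SVP in the gas phase.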